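Bonds to make and break in `C[N@@+:9](c1cccc(C#N)c1)([CH2:2][C:4]#[CH:7])[O-:8]>>C[N:9](c1cccc(C#N)c1)[O:8][CH:7]=[C:4]=[CH2:2]`: C7-O8 forms and C2-N9 breaks. As drawn, from left to right, this step is a [2,3] shift of propargylamine N-oxides to O-allenyl hydroxylamines. The reactant is a tertiary amine oxide. N9 carries a formal positive charge and four groups: a methyl group, an aryl ring with a cyano group meta to N9, O8 with a formal negative charge, and the propargyl chain through its methylene carbon C2. Along that chain C2 is joined by a single bond to C4, C4 by a triple bond to C7, and C7 is the alkyne end, bearing one hydrogen. C4 lies between the two reacting carbons: C2 is the one bound to N9, and C7 is the one that meets O8. In the product, C4-C2 rises to a double bond and C7-C4 drops to a double bond, giving an allene. Its C7 end bears O8 and one hydrogen, its C2 end is a methylene end with two hydrogens, and N9 and O8 carry no formal charge. Gas phase, electronic energies, barriers from the reactant at its lowest located minimum; the geometries come from B3LYP-D3(BJ)/def2-SVP. At M06-2X/def2-TZVP this step's barrier is 23.6 kcal/mol, at ωB97M-V/def2-TZVP 22.5 kcal/mol: a move by -1.1 kcal/mol. Computed alike, 36 steps of its class show a median move of -2.0 kcal/mol; between -2.7 kcal/mol and -1.0 kcal/mol fall eight of ten moves: this step lies inside that span. On a next step computed alike the M06-2X/def2-TZVP barrier and the class's median together estimate the barrier that ωB97M-V/def2-TZVP would give, allowance 1.0 kcal/mol: among the steps counted the allowance covered eight of ten or more. Left as they are, this step's two barriers are 1.1 kcal/mol apart; the class's median added gives a sum of 21.6 kcal/mol, 0.9 kcal/mol away: within the allowance. The 36 steps counted include this step.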